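Let us start with what is drawn on the board. The dipole is `C=C[C:1]#[N+:7][O-:3]`: a vinyl group sits on C1, then come N7 and the oxygen O3 with its formal negative charge. The partner is `O=C1CCC[CH:5]=[C:6]1Cl`, a six-membered ring in which C6 bears the chlorine and is joined to the carbonyl carbon, while C5 bears a hydrogen. C1-C6 forms and O3-C5 forms, and the reacting atoms close a ring of five atoms that ends up fused to the cyclohexanone in `C=CC1=NO[C@H]2CCCC(=O)[C@@]12Cl`.

What would one say of the climb from the structures alone? The forecaster reasoned that the vinyl group should stabilise the dipole and push the barrier up. It reasoned that the carbonyl group and the chlorine should make the alkene a good partner. The forecaster judged that joining the dipole carbon to the carbon next to the carbonyl group should be the electronically disfavoured orientation, and that making a quaternary centre there should cost extra. For the reaction energy, the forecaster expected a strong release from trading two pi bonds for two sigma bonds, and it thought the lost conjugation of the enone would trim it.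

Now we need a convention: energies are given in electronic energy at ωB97M-V/def2-TZVP//B3LYP-D3(BJ)/def2-SVP in the gas phase, unless something else is named, and a barrier is counted from the separated molecules. For this saddle point we write down a barrier in electronic energy above the separated molecules at ωB97M-V/def2-TZVP//B3LYP-D3(BJ)/def2-SVP in the gas phase that comes to 10.7 kcal/mol. On the height of the climb, the blind forecast of 15.5 kcal/mol for the barrier in electronic energy above the separated molecules at ωB97M-V/def2-TZVP//B3LYP-D3(BJ)/def2-SVP in the gas phase came out 4.8 kcal/mol too high. The blind forecast of -40.0 kcal/mol for the reaction energy in electronic energy between the separate, relaxed molecules of the two sides at ωB97M-V/def2-TZVP//B3LYP-D3(BJ)/def2-SVP in the gas phase came out 5.8 kcal/mol too high.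

Next, from where do we count? The two partners form a complex, and from that zero the calculation gives a barrier in electronic energy above the complex of the two partners at ωB97M-V/def2-TZVP//B3LYP-D3(BJ)/def2-SVP in the gas phase that comes to 19.5 kcal/mol.

Then the level of theory, with the geometries kept as they are: on the geometries optimised at B3LYP-D3(BJ)/def2-SVP, the saddle point's and those of the minima on both sides, the barrier in electronic energy above the separated molecules in the gas phase comes to 6.3 kcal/mol at B3LYP-D3(BJ)/def2-SVP, 10.3 kcal/mol at B3LYP-D3(BJ)/def2-TZVP, 10.1 kcal/mol at PBE0-D3(BJ)/def2-TZVP and 10.7 kcal/mol at ωB97M-V/def2-TZVP. Against the geometry's own level, going from B3LYP-D3(BJ)/def2-SVP to B3LYP-D3(BJ)/def2-TZVP//B3LYP-D3(BJ)/def2-SVP, in electronic energy in the gas phase, raises the barrier, counted from the separated molecules, by 4.0 kcal/mol. With the other functional, going from B3LYP-D3(BJ)/def2-SVP to PBE0-D3(BJ)/def2-TZVP//B3LYP-D3(BJ)/def2-SVP, in electronic energy in the gas phase, raises the barrier, counted from the separated molecules, by 3.8 kcal/mol.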